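Student: Which atoms of these two molecules join, and what does the product look like?

Tutor: Start with the groups at the reacting atoms in `C[c:4]1[n:8][n:10][cH:1][n:5][n:6]1.FC(F)(F)[CH:7]=[CH2:3]>>C[C@:4]12[N:8]=[N:10][C@H:1]([N:5]=[N:6]1)[C@@H:7](C(F)(F)F)[CH2:3]2`: C4 carries a methyl group and C1 a hydrogen, while C7 carries the trifluoromethyl group and one hydrogen, and C3 is a methylene end. The step drawn here, read from left to right, is a Diels-Alder reaction of an azine with an alkene. The molecule on the left is a six-membered ring of two carbons and four nitrogens, with the carbons opposite each other and the nitrogens in two adjacent pairs. Its partner is an alkene with the trifluoromethyl group on one end of its double bond. Two bonds form: C4-C3 joins the methylene end to the ring carbon with the methyl group, and C1-C7 joins the carbon with the trifluoromethyl group to the ring carbon with the hydrogen. The drawing shows no bond that breaks. C3-C7 drops to a single bond. Each of C4-N6, C4-N8, N5-C1 and N10-C1 drops to a single bond, and each of N6-N5 and N8-N10 rises to a double bond. The product is one bicyclic molecule: C4 and C1 are its bridgeheads, linked by three bridges of two atoms each, two of nitrogen and one of carbon. By reaction energy is meant the difference between the separate, relaxed molecules of the two sides; all energies are electronic energies in the gas phase; the geometries come from B3LYP-D3(BJ)/def2-SVP and stay the same at both levels. This step's reaction energy is -14.9 kcal/mol at B3LYP/def2-SVP and -23.5 kcal/mol at B3LYP-D3(BJ)/def2-SVP, a shift of -8.6 kcal/mol. Over 586 counted steps of this class, the shift has its median at -10.4 kcal/mol; -12.3 kcal/mol to -8.6 kcal/mol holds eight of ten; among those counted, this step lies at the upper end of that span. As to a further step of the class, the estimate of the reaction energy at B3LYP-D3(BJ)/def2-SVP is the value at B3LYP/def2-SVP less 10.4 kcal/mol; the margin is 1.9 kcal/mol (how far the span above reaches from its median); the margin is on the shift between the two levels alone, not on how accurate either level is. On this step: -14.9 kcal/mol less 10.4 kcal/mol gives -25.3 kcal/mol, where B3LYP-D3(BJ)/def2-SVP gives -23.5 kcal/mol; 1.8 kcal/mol apart, inside the margin.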